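`[CH:5]#[N+:9][O-:7].CC(C)(C)[C:4]#[CH:6]>>CC(C)(C)[c:4]1[o:7][n:9][cH:5][cH:6]1`
`C=C[C:5]#[N+:9][O-:7].CC(C)(C)[C:4]#[CH:6]>>C=C[c:5]1[n:9][o:7][c:4](C(C)(C)C)[cH:6]1`

The two reactions shown share their class: either one, taken from left to right as drawn, is a 1,3-dipolar cycloaddition of a nitrile oxide to an alkyne.

The hydrogen member and the vinyl member have the same alkyne on the left-hand side, with a tert-butyl group on C4 and a hydrogen on C6. Beside it stands a nitrile oxide in which C5 is triply bonded to N9 and N9 carries O7, with a positive formal charge on N9 and a negative one on O7. On the right-hand side of each member stands one molecule, an isoxazole whose five-membered ring runs C4, O7, N9, C5, C6. That ring has two new bonds that the left-hand side lacks: C5-C6 and O7-C4. The left-hand side has two things that the right-hand side lacks, the triple bonds and the formal charges: C5-N9 and C6-C4 are drawn as double bonds of the ring, and N9 and O7 are neutral. The changed group sits on C5, on both sides of the reaction: a hydrogen in the hydrogen member, a vinyl group in the vinyl member. C5 is one end of the new bond C5-C6 and of the triple bond C5-N9, so the group stands directly on an atom whose bonds change.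

Either member's reaction energy is a difference between the separate, relaxed molecules of the two sides: right-hand side less left-hand side; in the solvent model no structure is relaxed again: reactants and products stand as optimised in the gas phase; neither the kind of energy nor the level changes: each number is an electronic reaction energy at B3LYP-D3(BJ)/def2-SVP; a difference of 1.0 kcal/mol or less is too close to call; above that, the lower reaction energy is the more negative or less positive one.

In the gas phase, -84.1 kcal/mol is computed as the reaction energy of the hydrogen member, -82.8 kcal/mol as that of the vinyl member: a difference of 1.3 kcal/mol, and the hydrogen member lies lower.

In a conductor-like polarizable continuum model of acetonitrile the reaction energy of the hydrogen member is -82.1 kcal/mol and that of the vinyl member -81.4 kcal/mol; with a difference of 0.7 kcal/mol no lower member is named.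

The difference, the vinyl member's reaction energy less the hydrogen member's, is what a formal exchange would cost or give: the vinyl member's reaction forwards together with the hydrogen member's backwards.

As the medium changes, the hydrogen member's reaction energy shifts by +2.0 kcal/mol, the vinyl member's by +1.4 kcal/mol; that takes the difference from +1.3 kcal/mol to +0.7 kcal/mol: a change of 0.6 kcal/mol.

Within the class (245 counted pairs from 172 reactions), this change of medium shifts a reaction energy by 2.1 kcal/mol and the difference within a pair by 0.4 kcal/mol, median sizes; in eight pairs out of ten the difference changes by at most 0.9 kcal/mol; of 156 pairs with a lower member in the gas phase, that member is still the lower in the conductor-like model of acetonitrile in 139, the other one in none, and the call is too close in 17; this pair was itself counted for the class.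

On a further pair from this class, take the difference in the conductor-like model of acetonitrile to be its value in the gas phase: within 0.9 kcal/mol of that value eight times out of ten; of the 156 ranked pairs the ranking survives in 139; a difference changes by 0.4 kcal/mol in the median, a reaction energy on its own shifts by 2.1 kcal/mol: at least twice as much; whether the continuum model is right in itself, these counts do not say.

For this pair the rule is off by 0.6 kcal/mol, a miss within the 0.9 kcal/mol that covers eight pairs in ten; and a ranking is possible in the gas phase (the hydrogen member lower) but not in the conductor-like model of acetonitrile.

How often such an estimate holds was counted on some computed cases of the class; for further cases it may hold less often.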